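Question: from one starting structure, which of two ways of moving the formyl group has which barrier, and what separates the two transition states?

The starting structure is `C[C:4](C)=[C:6](N)[CH2:2][CH:8]=O`. C4 carries two methyl groups and is drawn with a double bond to C6. C6 carries the amino group and the methylene carbon C2. C2 in turn holds the formyl carbon C8. All four reacting atoms are carbon, and the formyl group sits one atom away from the double bond.

The fork is read from the two products. On path 2, written `C[C:4](C)=[C:6](N)[CH2:2][CH:8]=O>>C[C:4](C)([CH:8]=O)[C:6](N)=[CH2:2]`, C2-C8 breaks and C4-C8 forms, while C6-C4 drops to a single bond and C2-C6 rises to a double bond. The product `C=C(N)C(C)(C)C=O` is an open chain with the formyl group on the carbon that bears the two methyl groups. On path 1, written `C[C:4](C)=[C:6](N)[CH2:2][CH:8]=O>>C[C:4]1(C)[C:6](N)([CH:8]=O)[CH2:2]1`, C2-C8 breaks as well, C6-C8 forms, C2-C4 forms, and C6-C4 drops to a single bond. Its product `CC1(C)CC1(N)C=O` holds a ring of three carbon atoms, with the amino group and the formyl group on the same ring carbon. In both paths the reacting atoms form a ring of four atoms at the transition state.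

The forecaster reasoned that path 2 is the simpler event, a shift of the formyl group from one end of a three-carbon unit to the other. It reasoned that the lone pair on nitrogen could feed into that three-carbon unit while the bond to the formyl carbon loosens. To the forecaster, the two methyl groups might push the reacting ends toward each other. For path 1 the forecaster argued that closing a small ring while handing over the formyl group would demand a compact, distorted arrangement. It thought that the nitrogen lone pair could help less there, because C6 would be turning into a saturated centre. The forecaster expected that path 2 would have the lower barrier by a clear margin.

A word on the energies: barriers are counted from the minimum at the reactant end of the path; unless something else is named they are given in electronic energy, in the gas phase, at ωB97M-V/def2-TZVP//B3LYP-D3(BJ)/def2-SVP. On the order of the two barriers, the blind forecast that path 2 would have the lower barrier holds: the barrier in electronic energy above the minimum at the reactant end of the path at ωB97M-V/def2-TZVP//B3LYP-D3(BJ)/def2-SVP in the gas phase on path 1, 66.7 kcal/mol, is higher than that on path 2, 42.2 kcal/mol. As for the distance between them, the blind forecast of 8.0 kcal/mol for the gap by which path 2 would lie below the other, both barriers taken in electronic energy above the minimum at the reactant end of the path at ωB97M-V/def2-TZVP//B3LYP-D3(BJ)/def2-SVP in the gas phase, came out 16.5 kcal/mol too small. Of the two, path 2 is favoured over path 1, of the paths computed, and the barrier in electronic energy above the minimum at the reactant end of the path at ωB97M-V/def2-TZVP//B3LYP-D3(BJ)/def2-SVP in the gas phase of path 2 lies 24.5 kcal/mol below that of path 1. At the level of the geometries themselves, path 2 has a 43.4 kcal/mol barrier in electronic energy above the minimum at the reactant end of the path at B3LYP-D3(BJ)/def2-SVP in the gas phase on path 2. Path 1 has a 68.6 kcal/mol barrier in electronic energy above the minimum at the reactant end of the path at B3LYP-D3(BJ)/def2-SVP in the gas phase on path 1. For the two product sides, the reaction energy in electronic energy between the minima at the two ends of the path at ωB97M-V/def2-TZVP//B3LYP-D3(BJ)/def2-SVP in the gas phase on path 2, -1.5 kcal/mol, is lower than that on path 1, 4.6 kcal/mol.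

What sets the transition states apart? For what comes next, by bond order is meant the Wiberg bond order in the IAO basis, by charge the IAO charge, at B3LYP-D3(BJ)/def2-SVP. In the calculation, the transition state of path 2 is central; there C4-C8 stands at 57% of its change in bond order at the transition state of path 2, and C2-C8 stands at 42% of its change in bond order. Turning to the other saddle point, the transition state of path 1 is early. Its three bonds are spread out: C6-C8 stands at 64% of its change in bond order at the transition state of path 1, C2-C4 stands at 39% of its change in bond order, and C2-C8 stands at 6% of its change in bond order. As to their sequence, C6-C8 is further along than C2-C4 at the transition state of path 1, and at the transition state of path 1, C2-C8 is less advanced than C2-C4.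

The charges on the reacting carbons come next. The optimised saddle point of path 2 carries 0.22 e on C8 at the transition state of path 2 and -0.36 e on C2. That of path 1 carries 0.18 e on C8 at the transition state of path 1 and -0.21 e on C2. For the carbon with the two methyl groups, the charge on C4 at the transition state of path 1, 0.08 e, is more positive than that at the transition state of path 2, -0.04 e. Does the charge on C4 go along with the barrier here?

In this pair the lower barrier in electronic energy above the minimum at the reactant end of the path at ωB97M-V/def2-TZVP//B3LYP-D3(BJ)/def2-SVP in the gas phase goes with the more negative charge on C4 at the transition state.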